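What could the forecaster see, and what was hidden from it? It saw the two drawn structures, the reactant `C[CH2:2][N:4]=[C:3](N)N` and the product `C[CH:2]1[NH:4][C:3]1(N)N`, and the list of bonds that change. It saw no energy, no length and no bond order. From the drawings anyone can read the following. In the reactant H2 sits on C2, C2 is bonded to N4, and N4 is double-bonded to C3, which carries two amino groups. In the product the former H2 sits on N4, and C2, N4 and C3 make up a three-membered ring. C2-C3 forms, N4-H2 forms, and C2-H2 breaks.

How did the reasoning go toward a barrier? The forecaster pictured a hydrogen shift between two neighbouring atoms, coupled with ring closure. It reasoned that H2, C2 and N4 would make a tight triangle with poor orbital overlap, and that such shifts should be very costly. The forecaster thought the two amino groups would make C3 a weak electrophile, so that they should give little help to the new carbon-carbon bond. The methyl group on C2 was expected to stabilise only slightly. From these points the forecaster inferred its barrier.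

And toward the geometry? The forecaster assumed that the product would lie well above the reactant. It reasoned that the transition state should therefore look like the product side as far as H2 is concerned. H2 was expected to be largely removed from C2 and nearly attached to N4. The forecaster concluded that the transition state would be late.

What must be known before any number can be weighed? Where the numbers come from.

The saddle point and the energies are the RGD1 data set's: electronic energies at B3LYP-D3/TZVP in the gas phase, each side as the set optimised it. The set assigned the saddle point to this reaction with a trained classifier and reports no path followed from it at a DFT level. Bond orders (Wiberg, IAO basis) and IAO charges are ours, at B3LYP-D3(BJ)/def2-SVP on the set's geometries.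

The geometry comes before the energy. Where does H2 stand at the saddle point? On the side of the nitrogen atom, the optimised structure has an N4-H2 distance of 1.39 Å at the transition state. Here the forecast of 1.12 Å for N4-H2 came out 0.27 Å too short. On the side of the carbon atom it has a C2-H2 distance of 1.18 Å. For this bond, the forecast of 1.55 Å for C2-H2 came out 0.37 Å too long.

What of the ring-closing bond? The same structure shows a C2-C3 distance of 1.59 Å, with a C2-C3 bond order of 0.78. The reacting atoms there form a ring of four atoms.

Lengths alone do not say how far each bond has changed between the two sides, and the bond orders speak to that. C2-C3 stands at 84% of its change in bond order. For the two bonds to hydrogen, N4-H2 stands at 31% of its change in bond order, and C2-H2 stands at 38% of its change in bond order. At the transition state, N4-H2 is less advanced than C2-C3, and at the transition state, C2-C3 is further along than C2-H2. What does that come to overall? On average the three forming and breaking bonds stand at 51% of their change in bond order at the transition state. On the look of the saddle point, the blind forecast that the transition state would be late does not hold: the saddle point is central.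

How do the two sides compare in energy? The data set's energies yield a reaction energy that comes to 29.0 kcal/mol. The way back meets a reverse barrier of 62.0 kcal/mol above the product. How high is the climb in the forward direction? The calculation finds a 91.0 kcal/mol barrier above the reactant. The blind forecast of 88.0 kcal/mol for the barrier came out 3.0 kcal/mol too low.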